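When this nitrile oxide meets this alkyne, which alkyne carbon bonds to which end of the nitrile oxide?

Good question, and we can begin with the drawing, before any calculation. One molecule is `CC(C)[C:2]#[N+:7][O-:5]`. An isopropyl group sits on C2, C2 is joined to N7, and N7 carries O5. The formal positive charge stands on N7 and the formal negative charge on O5. The other molecule is `c1csc([C:3]#[CH:8])c1`. Its triple bond runs between C3 and C8. C3 carries a thiophene ring, attached through the ring carbon next to sulfur, and C8 carries a hydrogen. So each molecule offers two reacting ends: C2 and O5 on one side, C3 and C8 on the other. These ends can be matched in two ways.

One match is the path called substituted carbon at carbon: `CC(C)[C:2]#[N+:7][O-:5].c1csc([C:3]#[CH:8])c1>>CC(C)[c:2]1[n:7][o:5][cH:8][c:3]1-c1cccs1`. Here C2-C3 forms and O5-C8 forms. In the product, `CC(C)[c:2]1[n:7][o:5][cH:8][c:3]1-c1cccs1`, the thiophene ring stands on C3, beside the carbon that bears the isopropyl group. The other match is the path called substituted carbon at oxygen: `CC(C)[C:2]#[N+:7][O-:5].c1csc([C:3]#[CH:8])c1>>CC(C)[c:2]1[n:7][o:5][c:3](-c2cccs2)[cH:8]1`. Here C2-C8 forms and O5-C3 forms. In the product, `CC(C)[c:2]1[cH:8][c:3](-c2cccs2)[o:5][n:7]1`, the thiophene ring stands on C3, beside the ring oxygen O5. Each product has a five-membered ring.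

What would one expect from the structures alone? The forecaster reasoned that the thiophene ring pushed density toward C8, the unsubstituted end of the alkyne. The forecaster thought that C2 was the end of the dipole with the larger orbital coefficient. It reasoned that the best overlap would pair C2 with C8 and O5 with C3. The forecaster argued that a bond between C2 and C3 would bring the isopropyl group into direct contact with the thiophene ring. The forecaster expected that the path with the substituted carbon at oxygen would have the lower barrier.

Unless the sentence names something else, read every energy as electronic energy at ωB97M-V/def2-TZVP on geometries from B3LYP-D3(BJ)/def2-SVP in the gas phase and every barrier as measured from the separated molecules. The blind forecast that the substituted carbon at oxygen path would have the lower barrier does not hold: the barrier in electronic energy above the separated molecules at ωB97M-V/def2-TZVP//B3LYP-D3(BJ)/def2-SVP in the gas phase on the substituted carbon at carbon path, 14.4 kcal/mol, and that on the substituted carbon at oxygen path, 14.6 kcal/mol, are about the same.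

Set side by side, the barrier in electronic energy above the separated molecules at ωB97M-V/def2-TZVP//B3LYP-D3(BJ)/def2-SVP in the gas phase of the substituted carbon at oxygen path and that of the substituted carbon at carbon path lie 0.2 kcal/mol apart, which counts as about the same. The substituted carbon at carbon path and the substituted carbon at oxygen path lie too close to name a winner.

Before we look inside the two transition states, note that bond orders are Wiberg bond orders in the IAO basis and charges are IAO charges, at B3LYP-D3(BJ)/def2-SVP. At each transition state the reacting atoms form a ring of five atoms. Where do the two transition states stand on their paths? The transition state is early in both paths. Which measures do the two paths share? The two paths are about the same in the mean share of their change in bond order that the two forming bonds have made and the charge on C2, all at the transition state.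

Now to what differs, beginning with the balance between the two forming bonds. The synchronicity at the transition state of the substituted carbon at oxygen path, 0.78, is smaller than that at the transition state of the substituted carbon at carbon path, 0.98. At the transition state of the substituted carbon at carbon path, O5-C8 and C2-C3 are about equally far along.

Next comes O5, the atom that takes part in a new bond on each path. The charge on O5 at the transition state of the substituted carbon at oxygen path, -0.34 e, is more negative than that at the transition state of the substituted carbon at carbon path, -0.31 e.

Then we can read the two alkyne carbons, one path at a time. The calculation has a charge of -0.09 e on C3 at the transition state of the substituted carbon at carbon path beside a charge of -0.15 e on C8. The other path shows a charge of -0.01 e on C3 at the transition state of the substituted carbon at oxygen path beside a charge of -0.25 e on C8.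

Now back to the two products we drew at the start. The reaction energy in electronic energy between the separate, relaxed molecules of the two sides at ωB97M-V/def2-TZVP//B3LYP-D3(BJ)/def2-SVP in the gas phase on the substituted carbon at oxygen path, -85.0 kcal/mol, is lower than that on the substituted carbon at carbon path, -81.9 kcal/mol.

Finally, with energies from the method that supplied the geometries, the barrier in electronic energy above the separated molecules at B3LYP-D3(BJ)/def2-SVP in the gas phase on the substituted carbon at carbon path, 10.2 kcal/mol, and that on the substituted carbon at oxygen path, 9.6 kcal/mol, are about the same.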